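Start with the drawing: `COC(=O)[C:7]([C:4](C)=[CH2:2])=[CH2:1].FC[CH:9]=[O:6]>>COC(=O)[C:7]1=[C:4](C)[CH2:2][C@@H:9](CF)[O:6][CH2:1]1`. On one partner, C7 carries the ester group and C4 carries a methyl group, and each of these atoms sits next to a methylene end, C1 on C7 and C2 on C4. On the other partner, C9 is the carbonyl carbon, it carries a fluoromethyl group, and O6 is its oxygen.

Which bonds must change? C2-C9 forms and C1-O6 forms. C2-C4 and C7-C1 drop to single bonds, C4-C7 rises to a double bond, and C9-O6 drops to a single bond. The product is a ring of six atoms.

The step drawn here, read from left to right, is a hetero-Diels-Alder reaction of a diene with a heterodienophile.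

What would you predict from the structures alone? The forecaster reasoned that the ester group would withdraw electrons from the diene. It also reasoned that the fluoromethyl group would withdraw electrons from the carbonyl partner. To the forecaster, this made both partners electron-poor, and such a pair should interact only weakly in the transition state. For the overall energy, two pi bonds becoming two sigma bonds should release energy. The forecaster argued that the strong carbon-oxygen double bond should make the step less downhill than an all-carbon case.

How high is the climb, then? Before any number, fix the convention: unless something else is named, an energy here is an electronic energy at ωB97M-V/def2-TZVP on geometries from B3LYP-D3(BJ)/def2-SVP in the gas phase and a barrier is counted from the separated molecules. This step's numbers are for its exo transition state. The calculation finds a 19.1 kcal/mol barrier at ωB97M-V/def2-TZVP//B3LYP-D3(BJ)/def2-SVP in the gas phase, in electronic energy, above the separated molecules. As to the height of that climb, the blind forecast of 27.0 kcal/mol for the barrier in electronic energy above the separated molecules at ωB97M-V/def2-TZVP//B3LYP-D3(BJ)/def2-SVP in the gas phase proved 7.9 kcal/mol too high.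

What does zero-point energy do? You get a 21.2 kcal/mol barrier at ωB97M-V/def2-TZVP//B3LYP-D3(BJ)/def2-SVP in the gas phase, in electronic energy with zero-point energy, above the separated molecules. Pass to enthalpy and you have a 20.3 kcal/mol barrier at ωB97M-V/def2-TZVP//B3LYP-D3(BJ)/def2-SVP in the gas phase, in enthalpy, above the separated molecules.

The free energy of activation is the gap in free energy between the saddle point and the starting molecules, the quantity that goes into a rate constant.

For this step the calculation has a 34.4 kcal/mol barrier at ωB97M-V/def2-TZVP//B3LYP-D3(BJ)/def2-SVP in the gas phase, in free energy (harmonic, 1 atm), above the separated molecules. Treat the low modes another way and you find a 34.7 kcal/mol barrier at ωB97M-V/def2-TZVP//B3LYP-D3(BJ)/def2-SVP in the gas phase, in free energy (low modes after Grimme, 1 atm), above the separated molecules. Change the standard state instead and you find a 32.5 kcal/mol barrier at ωB97M-V/def2-TZVP//B3LYP-D3(BJ)/def2-SVP in the gas phase, in free energy (harmonic, 1 M), above the separated molecules.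

What if you keep the geometries and change the method? The barrier in electronic energy above the separated molecules in the gas phase, always with the saddle point and the minima on both sides as optimised at B3LYP-D3(BJ)/def2-SVP, comes to 12.7 kcal/mol at B3LYP-D3(BJ)/def2-SVP, 17.9 kcal/mol at M06-2X/6-311+G(d,p), 19.1 kcal/mol at M06-2X/def2-TZVP, 14.3 kcal/mol at PBE0-D3(BJ)/def2-TZVP and 19.1 kcal/mol at ωB97M-V/def2-TZVP.

And with a surrounding medium? At B3LYP-D3(BJ)/def2-SVP, in electronic energy, a conductor-like polarizable continuum model of acetonitrile in place of the gas phase raises the barrier, counted from the separated molecules, by 1.3 kcal/mol. Now the second solvent: at B3LYP-D3(BJ)/def2-SVP, in electronic energy, a conductor-like polarizable continuum model of toluene in place of the gas phase moves the barrier, counted from the separated molecules, by 0.7 kcal/mol: the two values count as about the same.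

Where does the step lead? The step ends with a -25.3 kcal/mol reaction energy at ωB97M-V/def2-TZVP//B3LYP-D3(BJ)/def2-SVP in the gas phase, in electronic energy, between the minima at the two ends of the path. The blind forecast of -17.0 kcal/mol for the reaction energy in electronic energy between the separate, relaxed molecules of the two sides at ωB97M-V/def2-TZVP//B3LYP-D3(BJ)/def2-SVP in the gas phase proved 17.5 kcal/mol too high.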